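`CC(O)[NH:8][O:2][CH3:6]`

I read the drawings before I look at any number, beginning with what sits on the reacting atoms. In every reactant of this series the nitrogen N8 carries three things: a hydrogen, the oxygen O2, and one carbon group that changes from member to member. O2 in turn carries the methyl carbon C6, which has nothing else on it but its three hydrogens. In every product the same methyl group is drawn on nitrogen. There N8 has four partners and a formal positive charge, and O2, with N8 as its only partner, has a formal negative charge. Between the two drawings C6-N8 forms and C6-O2 breaks. The nitrogen-oxygen bond is drawn single on both sides, and the nitrogen keeps its hydrogen and its carbon group. The methyl group is on oxygen in one drawing and on the neighbouring nitrogen in the other, and one molecule gives one molecule. Written out for the 1-hydroxyethyl member, the reaction is `CC(O)[NH:8][O:2][CH3:6]>>C[C@H](O)[N@@H+:8]([O-:2])[CH3:6]`.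

What differs from member to member? Only the group on N8. It is bonded to the very atom that takes up the methyl group, and it is bonded neither to O2 nor to C6. The reactants, in the order in which I take them, are the 1-hydroxyethyl member `CONC(C)O`, the 1-iminoethyl member `[H]/N=C(\C)NOC`, the methyl member `CNOC`, the ethynyl member `C#CNOC`, the vinyl member `C=CNOC`, the prop-1-enyl (cis) member `C/C=C\NOC` and the hydroxymethyl member `CONCO`.

As drawn they fall into two families, by the carbon that is bonded to N8. In the methyl, hydroxymethyl and 1-hydroxyethyl members that carbon has single bonds only. In the hydroxymethyl and 1-hydroxyethyl members it also bears a hydroxyl group. The 1-hydroxyethyl member has a methyl group there as well, and its product is drawn with two stereocentres, that carbon and N8. In the other four members the carbon on N8 is part of a multiple bond. This is a carbon-carbon double bond in the vinyl and prop-1-enyl (cis) members, a carbon-carbon triple bond in the ethynyl member, and a carbon-nitrogen double bond in the 1-iminoethyl member. The prop-1-enyl (cis) member is the vinyl member with a methyl group on the outer alkene carbon. The carbon on nitrogen in the 1-iminoethyl member bears a methyl group too.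

How high is the barrier for handing a methyl group from one atom to its neighbour, and how much does the group on nitrogen change it? Before any energy, the convention: the level is B3LYP-D3/TZVP in the gas phase and the energies are given in electronic energy, unless something else is named; a barrier is counted from the reactant as the data set optimised it on its own. The energies are the RGD1 data set's own, at B3LYP-D3/TZVP; the set assigned each saddle point to its reaction with a trained classifier and reports no path followed from any of them at a DFT level; bond orders and charges are ours, at B3LYP-D3(BJ)/def2-SVP on the data set's geometries.

I take the members in pairs. One from each family: the barrier in electronic energy at B3LYP-D3/TZVP in the gas phase (above the reactant as the data set optimised it on its own) for the 1-iminoethyl member, 75.6 kcal/mol, is higher than that for the 1-hydroxyethyl member, 67.4 kcal/mol. Next the plain alkyl group beside the triple bond: the barrier in electronic energy at B3LYP-D3/TZVP in the gas phase (above the reactant as the data set optimised it on its own) for the methyl member, 73.4 kcal/mol, is lower than that for the ethynyl member, 76.5 kcal/mol. The two members with a carbon-carbon double bond, side by side: the barrier in electronic energy at B3LYP-D3/TZVP in the gas phase (above the reactant as the data set optimised it on its own) for the prop-1-enyl (cis) member, 73.6 kcal/mol, is higher than that for the vinyl member, 72.4 kcal/mol. That leaves one member, and the calculation finds a barrier for the hydroxymethyl member of 73.1 kcal/mol in electronic energy at B3LYP-D3/TZVP in the gas phase (above the reactant as the data set optimised it on its own). Across all seven there is a range of 9.1 kcal/mol between the smallest and the largest value of the barrier in electronic energy at B3LYP-D3/TZVP in the gas phase (above the reactant as the data set optimised it on its own) in the series.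

Every product is drawn with separated formal charges. How do the reaction energies of the seven line up? The members stand in rising order of the reaction energy in electronic energy at B3LYP-D3/TZVP in the gas phase (between the molecules of the two sides, each as the data set optimised it on its own): the 1-hydroxyethyl member, 4.4 kcal/mol; the hydroxymethyl member, 9.9 kcal/mol; the methyl member, 12.0 kcal/mol; the vinyl member, 18.3 kcal/mol, and the 1-iminoethyl member, 18.7 kcal/mol, and the prop-1-enyl (cis) member, 18.7 kcal/mol, about the same; the ethynyl member, 26.9 kcal/mol. Does the reaction energy go along with the barrier here?

Among the seven members, in every pair that differs in both, the lower barrier in electronic energy at B3LYP-D3/TZVP in the gas phase goes with the lower reaction energy; in three further pairs the barrier differs though the reaction energy does not.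

The next thing to look at is the distances around C6 at the saddle point. How far is the methyl carbon from each of its two partners there? The optimised structure has C6-N8 at 1.83 Å and C6-O2 at 1.90 Å at the transition state of the 1-hydroxyethyl member. Two others beside it: C6-N8 at 1.84 Å and C6-O2 at 1.90 Å at the transition state of the 1-iminoethyl member, and C6-N8 at 1.80 Å and C6-O2 at 1.89 Å at the transition state of the methyl member. The triple bond and the unsubstituted double bond come with C6-N8 at 1.85 Å and C6-O2 at 1.94 Å at the transition state of the ethynyl member, and C6-N8 at 1.83 Å and C6-O2 at 1.92 Å at the transition state of the vinyl member. The remaining two show C6-N8 at 1.83 Å and C6-O2 at 1.92 Å at the transition state of the prop-1-enyl (cis) member, and C6-N8 at 1.83 Å and C6-O2 at 1.91 Å at the transition state of the hydroxymethyl member.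

Bond orders and charges need a word on what they mean: charges are IAO charges and bond orders are Wiberg bond orders in the IAO basis, at B3LYP-D3(BJ)/def2-SVP on the data set's geometries. On where the saddle point stands between the two sides: the transition state is central in all seven members.

The varied group is bonded to N8. The charge to ask about is the one on that atom at the transition state. The charge analysis puts -0.12 e on N8 at the transition state of the 1-hydroxyethyl member, -0.08 e on N8 at the transition state of the 1-iminoethyl member and -0.08 e on N8 at the transition state of the methyl member. For the three members with a carbon-carbon multiple bond it gives -0.07 e on N8 at the transition state of the ethynyl member, -0.05 e on N8 at the transition state of the vinyl member and -0.06 e on N8 at the transition state of the prop-1-enyl (cis) member. The seventh carries -0.12 e on N8 at the transition state of the hydroxymethyl member. Does the charge on N8 at the transition state go along with the barrier?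

Among the seven members, in seven of the eight pairs that differ in both, the lower barrier in electronic energy at B3LYP-D3/TZVP in the gas phase goes with the more negative charge on N8 at the transition state, in the other one with the less negative; in seven further pairs the barrier differs though that charge does not.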